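Which groups sit at the reacting atoms? The step is drawn as `C=[C:7]([N:9]=[C:6](N)N)[NH:1]O>>C=[C:7]=[N:9][C:6](N)(N)[NH:1]O`: a hydroxyamino group stands on C7 through its nitrogen N1, two amino groups stand on C6, and N9 lies between the two carbons.

The bonds that change in this step: a carbon-nitrogen bond forms, a carbon-nitrogen bond breaks, a carbon-nitrogen single bond becomes a double bond and a carbon-nitrogen double bond becomes a single bond; the members of its class, steps that start from one molecule, drawn from a public data set and recomputed here, share this pattern. For the class it counts which bonds change and which of them share an atom, nothing else in the molecule; no member has more than 10 non-hydrogen atoms.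

What is the reactant in full? It is an open chain. C7 carries a terminal methylene group by a double bond and is joined to N1 and N9 by single bonds. N9 is doubly bonded to C6 and bears no hydrogen. N1 bears one hydrogen and the hydroxyl group.

Which atoms change partners? N1 passes from one carbon to the other: the N1-C7 bond breaks and the N1-C6 bond forms. In the same step C6-N9 drops to a single bond and C7-N9 rises to a double bond. At the saddle point N1, C6, N9 and C7 form a ring of four atoms.

What is new in the product? C7 now stands between two double bonds, one to the methylene carbon and one to N9. C6 now bears four nitrogens by single bonds: N9, N1 and the two amino nitrogens.

Geometries from B3LYP-D3(BJ)/def2-SVP; on them electronic energies in the gas phase, barriers from the minimum at the reactant end of the path.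

57.2 kcal/mol at B3LYP/def2-SVP, 56.7 kcal/mol at B3LYP-D3(BJ)/def2-SVP: this step's barrier moves by -0.5 kcal/mol between the two. Eight of ten of the 116 steps of its class computed alike show a move between -2.3 kcal/mol and 0.0 kcal/mol, with a median of -0.7 kcal/mol: this step lies inside that span. The class's median move, -0.7 kcal/mol, is smaller than the allowance, so it is the allowance that counts; the barrier at B3LYP-D3(BJ)/def2-SVP of a next step computed alike is estimated by its barrier at B3LYP/def2-SVP with the class's median added, give or take 1.6 kcal/mol: it held in eight of ten or more of these steps. Taken as it is, this step's barrier at B3LYP/def2-SVP misses the one at B3LYP-D3(BJ)/def2-SVP by 0.5 kcal/mol; with the median added it reads 56.5 kcal/mol and misses by 0.2 kcal/mol: within the allowance. This step is one of the 116 steps counted.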